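Start with the ring as drawn: `C[C@H:4]1[CH:1]=[C:9](c2ccccn2)[CH2:8][N:7]=[N:2]1>>C/[CH:4]=[CH:1]/[C:9](c1ccccn1)=[CH2:8].[N:7]#[N:2]`. The six-membered ring holds N2 and N7, joined by a double bond, and the double bond between C1 and C9 lies across from them. C4, bonded to N2, carries a methyl group and one hydrogen. C8, bonded to N7, is a plain methylene. C9 carries the pyridyl group and stands next to C8, while C1 links C9 to C4. The bonds that have to go are plain to see: C4-N2 and C8-N7 break, and the two nitrogens leave as dinitrogen. In the carbon chain left behind, C4-C1 rises to a double bond, C9-C8 rises to a double bond, and C1-C9 drops to a single bond.

The step drawn here, read from left to right, is a retro-Diels-Alder loss of dinitrogen from a 3,6-dihydropyridazine to a diene.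

The forecaster pictured both carbon-nitrogen bonds breaking in a single transition state. It reasoned that the developing nitrogen triple bond would already recover much energy at that point. The pyridyl group on C9 should help because it would extend the conjugation of the forming diene. The methyl group on C4 was thought to weaken its carbon-nitrogen bond slightly. The forecaster concluded that these effects would pull the barrier down. For the overall energy change, the forecaster argued that the new triple bond would outweigh the nitrogen double bond and the two carbon-nitrogen single bonds being lost. It expected the conjugated diene to add to the energy released.

How high is the climb? Energies are given in electronic energy at ωB97M-V/def2-TZVP//B3LYP-D3(BJ)/def2-SVP in the gas phase, unless something else is named, and a barrier is counted from the reactant at its lowest located minimum. The calculation finds a barrier of 13.1 kcal/mol in electronic energy above the reactant at its lowest located minimum at ωB97M-V/def2-TZVP//B3LYP-D3(BJ)/def2-SVP in the gas phase. The blind forecast of 29.0 kcal/mol for the barrier in electronic energy above the reactant at its lowest located minimum at ωB97M-V/def2-TZVP//B3LYP-D3(BJ)/def2-SVP in the gas phase lies 15.9 kcal/mol over the calculated value.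

Now the other kinds of energy, one at a time. With zero-point energy counted, the saddle point stands at a barrier of 11.4 kcal/mol in electronic energy with zero-point energy above the reactant at its lowest located minimum at ωB97M-V/def2-TZVP//B3LYP-D3(BJ)/def2-SVP in the gas phase. The enthalpy version of the climb comes out as a barrier of 11.6 kcal/mol in enthalpy above the reactant at its lowest located minimum at ωB97M-V/def2-TZVP//B3LYP-D3(BJ)/def2-SVP in the gas phase. Moving on to free energy, the harmonic treatment yields a barrier of 11.1 kcal/mol in free energy (harmonic, 1 atm) above the reactant at its lowest located minimum at ωB97M-V/def2-TZVP//B3LYP-D3(BJ)/def2-SVP in the gas phase.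

The treatment of low modes after Grimme places each vibration's entropy between that of a harmonic oscillator and that of a free rotor, the softer the vibration the closer to the rotor, while zero-point energy and enthalpy stay harmonic. That treatment arrives at a barrier of 11.1 kcal/mol in free energy (low modes after Grimme, 1 atm) above the reactant at its lowest located minimum at ωB97M-V/def2-TZVP//B3LYP-D3(BJ)/def2-SVP in the gas phase.

A change of standard state comes next. The harmonic treatment there has a barrier of 11.1 kcal/mol in free energy (harmonic, 1 M) above the reactant at its lowest located minimum at ωB97M-V/def2-TZVP//B3LYP-D3(BJ)/def2-SVP in the gas phase. The Grimme treatment there has a barrier of 11.1 kcal/mol in free energy (low modes after Grimme, 1 M) above the reactant at its lowest located minimum at ωB97M-V/def2-TZVP//B3LYP-D3(BJ)/def2-SVP in the gas phase.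

Where does the step lead? The path ends with a reaction energy of -34.3 kcal/mol in electronic energy between the minima at the two ends of the path at ωB97M-V/def2-TZVP//B3LYP-D3(BJ)/def2-SVP in the gas phase. The geometry method has a reaction energy of -30.0 kcal/mol in electronic energy between the minima at the two ends of the path at B3LYP-D3(BJ)/def2-SVP in the gas phase. The two products show a reaction energy of -33.0 kcal/mol in electronic energy between the separate, relaxed molecules of the two sides at ωB97M-V/def2-TZVP//B3LYP-D3(BJ)/def2-SVP in the gas phase. The blind forecast of -45.0 kcal/mol for the reaction energy in electronic energy between the separate, relaxed molecules of the two sides at ωB97M-V/def2-TZVP//B3LYP-D3(BJ)/def2-SVP in the gas phase lies 12.0 kcal/mol under the calculated value.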